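Bonds to keep straight in `CO[C:6]1=[C:7](Cl)[CH2:1][C:4](=O)[O:8][CH2:5]1>>CO[C:6]([C:7](Cl)=[CH2:1])=[CH2:5].O=[C:4]=[O:8]`: C1-C4 breaks, C5-O8 breaks, and nothing forms between atoms that were apart. Three of the bonds that stay gain order: C1-C7 rises to a double bond, C6-C5 rises to a double bond, and O8-C4 rises to a double bond. C7-C6 drops to a single bond.

Reading the reactant, `CO[C:6]1=[C:7](Cl)[CH2:1][C:4](=O)[O:8][CH2:5]1`, round its six-membered ring: C6, C7, C1, C4, O8, C5, and back to C6. C6 carries the methoxy group and C7 the chlorine. C1 and C5 are both methylene carbons, and C4 carries the carbonyl oxygen. The one carbon-carbon double bond of the ring lies between C6 and C7. Cut the ring at the two breaking bonds and it falls into two pieces. The chain C1, C7, C6, C5 remains as the diene `[CH2:1]=[C:7](Cl)[C:6](=[CH2:5])OC`, with C1 and C5 as its methylene ends and both substituents still in place. C4 and O8 leave with the carbonyl oxygen as `O=C=O`.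

The step drawn here, read from left to right, is a retro-hetero-Diels-Alder loss of carbon dioxide from a 3,6-dihydro-2-pyranone to a diene.

Open questions for later me: how high is the saddle point of this step? What does going from one level of theory to another do to that barrier, and by how much? What happens to the energy between the two sides?

The structures come from B3LYP-D3(BJ)/def2-SVP: the saddle point and the minima on both sides were optimised there, in the gas phase. Every other level in these notes is a single point on those structures. For the numbers below, unless something else is named, an energy here is an electronic energy at B3LYP-D3(BJ)/def2-SVP in the gas phase, and a barrier is counted from the reactant at its lowest located minimum.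

Shifts come before barriers. Start with the level that differs from the geometry's own in its basis set alone: set against B3LYP-D3(BJ)/def2-SVP, B3LYP-D3(BJ)/6-31G(d)//B3LYP-D3(BJ)/def2-SVP lowers the barrier, counted from the reactant at its lowest located minimum, by 1.3 kcal/mol, both in electronic energy in the gas phase. Next is a level with another name for both functional and basis set: set against B3LYP-D3(BJ)/def2-SVP, PBE0-D3(BJ)/def2-TZVP//B3LYP-D3(BJ)/def2-SVP raises the barrier, counted from the reactant at its lowest located minimum, by 1.6 kcal/mol, both in electronic energy in the gas phase. The last level also carries a new name for both: set against B3LYP-D3(BJ)/def2-SVP, ωB97X-D/6-311+G(d,p)//B3LYP-D3(BJ)/def2-SVP raises the barrier, counted from the reactant at its lowest located minimum, by 3.1 kcal/mol, both in electronic energy in the gas phase.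

Now the barriers themselves, in that same order of levels. Keeping the structures of the saddle point and of the minima on both sides as B3LYP-D3(BJ)/def2-SVP gave them, the barrier in electronic energy above the reactant at its lowest located minimum in the gas phase is 40.5 kcal/mol at B3LYP-D3(BJ)/def2-SVP, 39.2 kcal/mol at B3LYP-D3(BJ)/6-31G(d), 42.2 kcal/mol at PBE0-D3(BJ)/def2-TZVP and 43.6 kcal/mol at ωB97X-D/6-311+G(d,p).

The last question concerns the two ends of the step, the ring on one side and the diene with carbon dioxide on the other. For this pair, the geometry's own level has a reaction energy of -1.8 kcal/mol in electronic energy between the separate, relaxed molecules of the two sides at B3LYP-D3(BJ)/def2-SVP in the gas phase. Taking the levels in the same order, the calculation then has a reaction energy of -0.4 kcal/mol in electronic energy between the separate, relaxed molecules of the two sides at B3LYP-D3(BJ)/6-31G(d)//B3LYP-D3(BJ)/def2-SVP in the gas phase. Next in line stands a reaction energy of 0.1 kcal/mol in electronic energy between the separate, relaxed molecules of the two sides at PBE0-D3(BJ)/def2-TZVP//B3LYP-D3(BJ)/def2-SVP in the gas phase. The list closes with a reaction energy of -4.2 kcal/mol in electronic energy between the separate, relaxed molecules of the two sides at ωB97X-D/6-311+G(d,p)//B3LYP-D3(BJ)/def2-SVP in the gas phase.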